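In `CC(C)Oc1cccc(-[c:2]2[n:5][s:1][c:4](=O)[o:7]2)c1>>CC(C)Oc1cccc([C:2]#[N+:5][S-:1])c1.O=[C:4]=[O:7]`, the reacting carbon C2 carries a benzene ring, which has an isopropoxy group meta to C2, and the reacting carbon C4 carries a carbonyl oxygen.

The step drawn here, read from left to right, is a loss of carbon dioxide from a 1,3,4-oxathiazol-2-one to a nitrile sulfide.

What stands on the left? The reactant `CC(C)Oc1cccc(-[c:2]2[n:5][s:1][c:4](=O)[o:7]2)c1` is one neutral molecule, and its heterocycle is a five-membered ring of one sulfur, one nitrogen, one oxygen and two carbons. Within that ring, S1 is bonded to C4, C4 to O7, O7 to C2, C2 to N5, and N5 to S1. No atom of the reactant bears a formal charge.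

What stands on the right? There are two molecules. The nitrile sulfide `CC(C)Oc1cccc([C:2]#[N+:5][S-:1])c1` is an open chain that runs from the benzene ring through C2 and N5 to S1, which is its terminal atom. N5 bears a formal positive charge and S1 a formal negative charge, and the molecule as a whole is neutral. The second product, `O=[C:4]=[O:7]`, is carbon dioxide, with C4 as its central atom, bonded to O7 and to the former carbonyl oxygen.

Which bonds are gone? Two bonds break: C2-O7 and S1-C4. These two breaks open the ring and separate the drawn atoms into two molecules.

Which bonds change on the product side? No pair of atoms that stands apart in the reactant is joined in the products. C2-N5, drawn as a double bond in the ring, is a triple bond in the nitrile sulfide. C4-O7 rises to a double bond.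

Both levels are run on one set of geometries, from B3LYP-D3(BJ)/def2-SVP; all energies are electronic energies in the gas phase; by reaction energy is meant the difference between the separate, relaxed molecules of the two sides.

This step's reaction energy reads 17.3 kcal/mol at M06-2X/def2-TZVP and 22.0 kcal/mol at ωB97M-V/def2-TZVP, a shift of +4.7 kcal/mol.

Among the 261 steps counted for this class, the median shift is +4.7 kcal/mol, with eight of ten between +4.4 kcal/mol and +5.0 kcal/mol; this step, one of those counted, lies inside that span.

For a further step in this class, add 4.7 kcal/mol to its reaction energy at M06-2X/def2-TZVP to estimate the one at ωB97M-V/def2-TZVP, with a margin of 0.3 kcal/mol, that span's farthest reach from its median; the margin is on the shift between the two levels alone, not on how accurate either level is.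

Worked on this step, 17.3 kcal/mol plus 4.7 kcal/mol makes 22.0 kcal/mol: the value at ωB97M-V/def2-TZVP, to the tenth.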